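On the left, `C[N-:1][N+:3]#[C:9]C(F)(F)F` carries a trifluoromethyl group on C9 and a methyl group on N1, with the formal negative charge on N1 and the formal positive charge on N3; its partner `CC(=O)N[CH:4]=[CH2:6]` carries the nitrogen of an acetamide group on C4, while C6 is the methylene end of the alkene. The step as drawn is `C[N-:1][N+:3]#[C:9]C(F)(F)F.CC(=O)N[CH:4]=[CH2:6]>>CC(=O)N[C@@H:4]1[C:9](C(F)(F)F)=[N:3][N:1](C)[CH2:6]1`. The step drawn here, read from left to right, is a 1,3-dipolar cycloaddition of a nitrile imine to an alkene. The nitrile imine contributes the chain of N1, N3 and C9, and the alkene contributes C4 and C6. Two bonds form, C9-C4 and N1-C6, and they join the two ends of that chain to the two alkene carbons. The product `CC(=O)N[C@@H:4]1[C:9](C(F)(F)F)=[N:3][N:1](C)[CH2:6]1` is a neutral five-membered ring of C4, C9, N3, N1 and C6, with both formal charges gone. C4-C6 drops to a single bond. C9-N3, drawn triple on the left, is a double bond in the product. No link between two atoms is gone on the product side. In the ring, C6 is a methylene carbon bonded to N1 and C4. C4 is a stereocentre drawn with one defined configuration, and its four substituents are hydrogen, the amide nitrogen, C9 and C6. Each reaction energy is taken between the separate, relaxed molecules of the two sides; the geometries come from B3LYP-D3(BJ)/def2-SVP and stay the same at both levels; all energies are electronic energies in the gas phase. At B3LYP/def2-SVP this step's reaction energy is -58.8 kcal/mol; at B3LYP-D3(BJ)/def2-SVP it is -66.1 kcal/mol; that is a shift of -7.3 kcal/mol. Over 323 counted steps of this class, the shift has its median at -7.1 kcal/mol; -9.2 kcal/mol to -5.6 kcal/mol holds eight of ten; this step is among those counted and lies inside that span. As to a further step of the class, take 7.1 kcal/mol off the value at B3LYP/def2-SVP, and the result estimates its reaction energy at B3LYP-D3(BJ)/def2-SVP; the margin is 2.1 kcal/mol, that span's farthest reach from its median; that margin is on the change of level alone. On this step: -58.8 kcal/mol less 7.1 kcal/mol gives -65.9 kcal/mol, against -66.1 kcal/mol at B3LYP-D3(BJ)/def2-SVP, 0.2 kcal/mol away, inside the margin.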